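The bonds to make and break in `C[c:4]1[n:10][n:11][cH:5][n:9][n:3]1.CC(=O)[C:2](C)=[CH2:8]>>CC(=O)[C@:2]1(C)[C@@:4]2(C)[N:10]=[N:11][C@H:5]([N:9]=[N:3]2)[CH2:8]1`: C4-C2 and C5-C8 are the two new ones, and nothing breaks outright. Everything else on the list is a change of order, so I'll walk through the structures to keep it straight.

The six-membered ring of `C[c:4]1[n:10][n:11][cH:5][n:9][n:3]1` runs C4, N10, N11, C5, N9, N3 and back to C4. C4 carries the methyl group, C5 carries the one ring hydrogen, and these two carbons stand opposite each other across the ring. In `[CH2:8]=[C:2](C)C(C)=O` the double bond is C2-C8: C2 carries a methyl group and the acetyl group, and C8 is the methylene end. The alkene carbons therefore span the ring: C2 joins C4 and C8 joins C5, in the same step.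

Now the order changes. C2-C8 drops to a single bond. C4-N3, C4-N10, N9-C5 and N11-C5 each drop to a single bond. N3-N9 rises to a double bond, and N10-N11 rises to a double bond.

Check by counting neighbours in `CC(=O)[C@@:2]1(C)[CH2:8][C@H:5]2[N:9]=[N:3][C@:4]1(C)[N:10]=[N:11]2`. C4 has its methyl carbon, C2, N10 and N3, all by single bonds. C5 has its hydrogen, C8, N9 and N11. C2 has a methyl carbon, the acetyl carbon, C4 and C8, and C8 keeps both hydrogens and has C2 and C5. The product is a bicycle with C4 and C5 at the bridgeheads and three two-atom bridges between them: N10-N11, N3-N9 and C2-C8. All four ring nitrogens stay on board in this step.

How high is the saddle point on the way to this bicycle?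

No structure was relaxed in a solvent: each number there rests on single points at the gas-phase geometries and is set against the gas phase; energies are electronic, at B3LYP-D3(BJ)/def2-SVP, the barrier counted from the complex of the two partners; 0.5 kcal/mol or less counts as about the same. For this addition the calculation finds a barrier of 18.4 kcal/mol in the gas phase. In the conductor-like model acetonitrile lowers the barrier by 1.5 kcal/mol and toluene lowers it by 0.8 kcal/mol. In SMD acetonitrile lowers the barrier by 0.8 kcal/mol and toluene raises it by 0.6 kcal/mol. For toluene SMD leaves the barrier 1.4 kcal/mol above the conductor-like model's, the larger of the two gaps between the models. By charge is meant the IAO charge. The labelled atoms are, as drawn, the six ring atoms C4, N10, N11, C5, N9 and N3 and the alkene carbons C2 and C8: C4-C2 and C5-C8 form at them, C2-C8 and the four ring carbon-nitrogen bonds each drop to a single bond, and N3-N9 and N10-N11 each rise to a double bond. Signs aside, the labelled atoms bear about as much charge at the transition state as at the reactant end of the path. Of every 100 steps computed alike whose labelled atoms bear about as much charge, signs aside, at the transition state, acetonitrile in the conductor-like model lowers the barrier in 54, leaves it about the same in 33 and raises it in 13: this step is one of the 54 with the lower barrier; in SMD acetonitrile lowers this step's barrier.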